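The groups at the reacting atoms can be read straight off the two molecules on the left. The diazo compound `C[CH:4]=[N+:8]=[N-:3]` has one methyl group and one hydrogen on C4, and its chain runs C4, N8, N3. The alkene `COC(=O)[CH:2]=[C:5](C)C` has the ester group and one hydrogen on C2, and two methyl groups on C5. The right side is one molecule, `COC(=O)[C@@H:2]1[C@@H:4](C)[N:8]=[N:3][C:5]1(C)C`. The step drawn here, read from left to right, is a 1,3-dipolar cycloaddition of a diazo compound to an alkene. Two bonds form. C4-C2 is a new bond that joins the diazo carbon to the carbon bearing the ester group, and N3-C5 is a new bond that joins the end nitrogen to the carbon bearing the two methyl groups. A ring of five atoms closes, running C2, C4, N8, N3, C5. C4-N8 drops to a single bond, and C2-C5 drops to a single bond. On the left N8 carries a positive formal charge and N3 a negative one; in the product both are neutral. C2 and C4 are drawn as stereocentres in the product. C5, with its two identical methyl groups, is not a stereocentre. Reaction energies are differences between the separate, relaxed molecules of the two sides; all energies are electronic energies in the gas phase; both levels are run on one set of geometries, from B3LYP-D3(BJ)/def2-SVP. From B3LYP-D3(BJ)/def2-SVP to B3LYP-D3(BJ)/def2-TZVP this step's reaction energy goes from -34.0 kcal/mol to -29.7 kcal/mol, a shift of +4.3 kcal/mol. Among the 719 steps counted for this class, the median shift is +4.7 kcal/mol and eight of ten fall between +3.8 kcal/mol and +6.3 kcal/mol; among those counted, this step lies inside that span. On a further step of the class, the estimate of the reaction energy at B3LYP-D3(BJ)/def2-TZVP is the value at B3LYP-D3(BJ)/def2-SVP plus 4.7 kcal/mol; the margin is 1.6 kcal/mol, that span's farthest reach from its median; the margin is on the shift between the two levels alone, not on how accurate either level is. For this step the rule yields -34.0 kcal/mol plus 4.7 kcal/mol, that is -29.3 kcal/mol; the value computed at B3LYP-D3(BJ)/def2-TZVP is -29.7 kcal/mol; the difference, 0.4 kcal/mol, is inside the margin. This step's reaction energy is better taken from ωB97M-V/def2-TZVP, which on the same geometries gives -41.6 kcal/mol.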